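`CCC(=O)[C@H:5]1[CH2:3][C:8](C(F)(F)F)=[N:9]1`

A: Both reactions start from the same kind of ring, with the same trifluoromethyl group on C8: the propanoyl member is `CCC(=O)[C@H:5]1[CH2:3][C:8](C(F)(F)F)=[N:9]1` and the ethyl member is `CC[C@@H:5]1[CH2:3][C:8](C(F)(F)F)=[N:9]1`. Each reactant is a four-membered ring with one nitrogen in it. The ring atoms run C3, C8, N9, C5, and C8-N9 is drawn as the double bond.

B: And the step itself?

A: It is also shared. For the propanoyl member it is drawn as `CCC(=O)[C@H:5]1[CH2:3][C:8](C(F)(F)F)=[N:9]1>>CCC(=O)/[CH:5]=[N:9]/[C:8](C(F)(F)F)=[CH2:3]`, and for the ethyl member as `CC[C@@H:5]1[CH2:3][C:8](C(F)(F)F)=[N:9]1>>CC/[CH:5]=[N:9]/[C:8](C(F)(F)F)=[CH2:3]`. C3-C5 breaks and the ring opens to a chain with a methylene end at C3. On the way, C3-C8 rises to a double bond, N9-C5 rises to a double bond, and C8-N9 drops to a single bond.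

B: Then what has been changed, and where does it sit?

A: Only the group on C5, propanoyl in one member and ethyl in the other. That group stands directly on an atom that loses a bond in this step.

B: What does that do to the barrier? How long is C3-C5 at each transition state? Where does each reaction end?

A: Start with the energies: unless something else is named, an energy here is an electronic energy at ωB97M-V/def2-TZVP on geometries from B3LYP-D3(BJ)/def2-SVP in the gas phase, and a barrier is counted from the reactant at its lowest located minimum. For the barrier, going from the propanoyl member to the ethyl member lowers the barrier in electronic energy above the reactant at its lowest located minimum at ωB97M-V/def2-TZVP//B3LYP-D3(BJ)/def2-SVP in the gas phase by 1.3 kcal/mol, from 35.5 kcal/mol to 34.2 kcal/mol.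

B: Now the transition states. Take the bond at the changed atom, C3-C5. How long is it in each member?

A: The propanoyl member has the s-trans shape at its transition state, with the carbonyl oxygen on the side of its bond to C5 away from the forming double bond N9-C5. For the breaking bond, C3-C5 at the transition state of the propanoyl member, 2.11 Å, and that bond at the transition state of the ethyl member, 2.11 Å, are about the same.

B: How far along the path does each transition state stand?

A: Here a word on the measure of bond change: the bond orders are of Wiberg's kind, in the IAO basis, at B3LYP-D3(BJ)/def2-SVP. Across the pair, the transition state is central in both members.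

B: And the end of each reaction, with the open chain formed?

A: Comparing the two open chains with their rings, the reaction energy in electronic energy between the separate, relaxed molecules of the two sides at ωB97M-V/def2-TZVP//B3LYP-D3(BJ)/def2-SVP in the gas phase for the ethyl member, -6.0 kcal/mol, is lower than that for the propanoyl member, -4.0 kcal/mol.

B: What do the barriers look like at the level used for the geometries?

A: The barrier in electronic energy above the reactant at its lowest located minimum at B3LYP-D3(BJ)/def2-SVP in the gas phase for the propanoyl member, 31.7 kcal/mol, and that for the ethyl member, 31.1 kcal/mol, are about the same.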